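Start with what the forecaster had on the desk: the structures, the bonds that change, the level, the medium and the question. It had no number of the calculation. Read the next lines in that same state.

Here is the step as drawn: `COC(=O)c1ccc([C@@H](C)[CH:3]=[O+:2][BH3-:4])cc1>>COC(=O)c1ccc([C@@H](C)[CH2:3][O:2][BH2:4])cc1`. The step drawn here, read from left to right, is a hydride shift from boron to carbon in the Lewis adduct of a borane and a carbonyl compound.

What can you read off the drawing? On the left, B4 carries H4 and a formal negative charge. B4 is bonded to O2, which carries a formal positive charge and a double bond to C3. C3 also bears a carbon with a methyl group and an aryl ring, and the opposite position of that ring holds a methyl ester group. On the right, the former H4 sits on C3: H4-C3 forms, B4-H4 breaks and C3-O2 drops to a single bond.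

What can be reasoned from that with no computer at hand? The forecaster reasoned that the positive oxygen would leave C3 strongly electrophilic. It reasoned that the hydrogens on the negative boron would be enriched in electron density. The forecaster judged that the ester group would matter only weakly. It expected the alkyl carbon on C3 to reduce that electrophilicity only slightly. It expected a strong carbon-hydrogen bond to be gained against a weak and polarized boron-hydrogen bond. The forecaster concluded that the step would run strongly downhill. It assumed that H4 would start very close to C3. The forecaster concluded that the transition state would come early. It expected B4-H4 to be stretched only modestly from its normal length. It expected H4-C3 to stay long and far from its final value. It expected the barrier above the complex to be low.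

Now to the calculation, and to the bond that must break. How long is B4-H4 at the outset? The calculation has B4-H4 measuring 1.22 Å at the reactant end of the path. The saddle point has B4-H4 measuring 1.24 Å at the transition state. The forecast of 1.34 Å for B4-H4 was 0.10 Å too long, which counts as a hit.

Turn to the bond that must form. What does H4-C3 measure once it is made? The optimised product gives H4-C3 measuring 1.10 Å at the product end of the path. Back at the saddle point, the structure has H4-C3 measuring 2.10 Å at the transition state. The forecast of 1.48 Å for H4-C3 was 0.62 Å too short.

What do bond orders add to those lengths? By bond order is meant the Wiberg bond order in the IAO basis, by charge the IAO charge, at B3LYP-D3(BJ)/def2-SVP. The saddle point carries H4-C3 with a bond order of 0.06 at the transition state and B4-H4 with a bond order of 0.88. Around O2, the same structure has C3-O2 with a bond order of 1.53 and B4-O2 with a bond order of 0.54. Where does that place the two bonds on their way from one end of the path to the other? H4-C3 stands at 4% of its change in bond order, and B4-H4 stands at 9% of its change in bond order. On average the two forming and breaking bonds stand at 6% of their change in bond order. The blind forecast that the transition state would be early holds: this is an early transition state. Along the path the bonds change in one stage, with a synchronicity of 0.59 at the transition state.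

One question remains for you: how high is the climb? Unless something else is named, an energy here is an electronic energy at ωB97M-V/def2-TZVP on geometries from B3LYP-D3(BJ)/def2-SVP in the gas phase, and a barrier is counted from the reactant at its lowest located minimum. In the calculation, the barrier in electronic energy above the reactant at its lowest located minimum in the gas phase, always with the saddle point and the minima on both sides as optimised at B3LYP-D3(BJ)/def2-SVP, comes to 16.5 kcal/mol at B3LYP-D3(BJ)/def2-SVP, 16.4 kcal/mol at B3LYP/6-31G(d), 15.5 kcal/mol at B3LYP-D3(BJ)/def2-TZVP, 16.2 kcal/mol at ωB97X-D/def2-SVP and 14.9 kcal/mol at ωB97M-V/def2-TZVP. The blind forecast of 9.5 kcal/mol for the barrier in electronic energy above the reactant at its lowest located minimum at ωB97M-V/def2-TZVP//B3LYP-D3(BJ)/def2-SVP in the gas phase was 5.4 kcal/mol too low.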